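`C1CC1[N+:8](=[CH2:7])[O-:9].NC(=O)[CH:1]=[CH2:2]>>NC(=O)[C@H:1]1[O:9][N:8](C2CC2)[CH2:7][CH2:2]1`

`CC[N+:8](=[CH2:7])[O-:9].NC(=O)[CH:1]=[CH2:2]>>CC[N:8]1[CH2:7][CH2:2][C@@H:1](C(N)=O)[O:9]1`

The two reactions shown share their class: either one, taken from left to right as drawn, is a 1,3-dipolar cycloaddition of a nitrone to an alkene.

Common to the cyclopropyl member and the ethyl member are the alkene, whose C2-C1 double bond carries a carbamoyl group on C1, and the nitrone unit: C7 is a methylene end doubly bonded to N8, and N8, formally positive, is joined to O9, formally negative. Each left-hand side holds two separate molecules. Each right-hand side holds one molecule, with a five-membered ring that runs from C1 through O9, N8, C7 and C2 back to C1. The right-hand side has two bonds that the left-hand side lacks: C7-C2 and O9-C1, each a new bond between the two molecules. Gone are two double bonds: C7-N8 drops to a single bond, and C2-C1 drops to a single bond. The formal charges on N8 and O9 are gone as well. The one group that is changed stands on N8: a cyclopropyl group, bound through a ring carbon, in the cyclopropyl member, and an ethyl group, bound through its methylene carbon, in the ethyl member. N8 is one of the atoms whose bonds change, and the group sits directly on it on each side, as a substituent on a ring atom on the right-hand side.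

At neither level is a structure relaxed again: reactants and products stand as optimised at B3LYP-D3(BJ)/def2-SVP; what is compared throughout is the electronic reaction energy in the gas phase; a reaction energy is, for both members, the difference between the separate, relaxed molecules of the two sides, left-hand side subtracted from right-hand side; lower means more negative or less positive, and a lower member is named only where the two differ by more than 1.0 kcal/mol.

At B3LYP-D3(BJ)/def2-SVP, -34.9 kcal/mol is computed as the reaction energy of the cyclopropyl member, -34.3 kcal/mol as that of the ethyl member: a difference of 0.6 kcal/mol, too close to call.

The reaction energies at B3LYP-D3(BJ)/def2-TZVP are -28.1 kcal/mol (the cyclopropyl member) and -26.9 kcal/mol (the ethyl member); the two differ by 1.2 kcal/mol, with the cyclopropyl member the lower.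

Subtracting the cyclopropyl member's reaction energy from the ethyl member's gives the energy of a formal exchange: the ethyl member's reaction forwards, the cyclopropyl member's backwards.

The cyclopropyl member's reaction energy shifts by +6.8 kcal/mol between B3LYP-D3(BJ)/def2-SVP and B3LYP-D3(BJ)/def2-TZVP; the ethyl member's shifts by +7.4 kcal/mol; the difference was +0.6 kcal/mol and becomes +1.2 kcal/mol: a change of 0.6 kcal/mol.

From 353 reactions of this class 286 pairs were formed and counted: this change of level shifts a reaction energy by 7.1 kcal/mol and the difference within a pair by 0.6 kcal/mol, median sizes; in eight pairs out of ten the difference changes by at most 1.1 kcal/mol; ranking is possible at B3LYP-D3(BJ)/def2-SVP for 195 pairs: at B3LYP-D3(BJ)/def2-TZVP the ranking comes out the same in 176, opposite in none, too close to call in 19; this pair was itself counted.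

For a pair of the class that was not counted, the difference at B3LYP-D3(BJ)/def2-SVP serves as the estimate at B3LYP-D3(BJ)/def2-TZVP, to within 1.1 kcal/mol eight times out of ten; of the 195 ranked pairs the ranking survives in 176; single reaction energies are shifted at least twice as much, 7.1 kcal/mol against 0.6 kcal/mol in the median; what is measured is the change of level, not the error of either level.

Carried over unchanged, this pair's difference would be off by 0.6 kcal/mol, within the 1.1 kcal/mol allowed; the call is too close at B3LYP-D3(BJ)/def2-SVP; at B3LYP-D3(BJ)/def2-TZVP the lower reaction energy belongs to the cyclopropyl member.

How often such an estimate holds was counted on some computed cases of the class; for further cases it may hold less often.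

B3LYP-D3(BJ)/def2-TZVP puts the reaction energies too high: on the same geometries ωB97M-V/def2-TZVP gives -38.6 kcal/mol for the cyclopropyl member and -37.3 kcal/mol for the ethyl member.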